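`c1[c:8]c(c(=O)oc1-c1cc2CCCCc2cc1)N(C[CH:4]=[CH2:7])C(=O)C`

A: The radical carbon C8 sits on the ring next to the carbon bearing the nitrogen, and that nitrogen carries an acetyl group and an allyl arm whose double bond joins C4 and C7: `c1[c:8]c(c(=O)oc1-c1cc2CCCCc2cc1)N(C[CH:4]=[CH2:7])C(=O)C>>c1c(-c2cc3c(cc2)CCCC3)oc(c2[c:8]1[CH2:7][CH:4]CN2C(C)=O)=O`.

B: What is this step?

A: The change drawn is an attack of an aryl radical on an allyl group that closes a six-membered ring.

B: Which bonds have to change?

A: The new bond C7-C8 forms, and C7-C4 falls to a single bond. In the product the radical sits on C4, inside the new ring.

B: What would one expect from the structures alone?

A: The forecaster judged the radical at C8 to be very reactive. The forecaster reasoned that trading a pi bond for a sigma bond should release much energy, and that the transition state should be early with a long forming bond. Attack at an unsubstituted terminal carbon should be easy. The forecaster argued that the short tether should add a penalty because the chain would have to bend for C7 to reach C8.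

B: Now the geometry. What does the double bond look like in the reactant?

A: The optimised reactant has C7-C4 of length 1.32 Å at the path's start.

B: And at the transition state?

A: The calculation shows C7-C8 at 2.34 Å in the transition structure, beside C7-C4 of length 1.35 Å in the transition structure. The guess of 2.32 Å for C7-C8 was 0.02 Å too short. The product has C7-C8 of length 1.51 Å at the product end of the path, beside a C7-C4 distance of 1.49 Å at the path's end.

B: How large is the barrier?

A: Counting starts at the minimum on the reactant side, in gas-phase electronic energy. Both geometries and energies come from OrbMol v2, a neural network potential. The closure comes out with a barrier that comes to 3.5 kcal/mol. The blind guess of 7.5 kcal/mol for the barrier lay 4.0 kcal/mol too high. The path was followed from a single starting conformer.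

B: And where does the step finish in energy?

A: The two minima are separated by a -39.1 kcal/mol reaction energy from one end of the path to the other. The potential approximates ωB97M-V with def2-TZVPD.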